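`Clc1ccc([N:7]=[N+:2]=[N-:5])cc1.NC(=O)[CH:9]=[CH2:4]`

Let me start with the bonds. Two new bonds have to form: N7-C4 and N5-C9. I keep the whole change in view as `Clc1ccc([N:7]=[N+:2]=[N-:5])cc1.NC(=O)[CH:9]=[CH2:4]>>NC(=O)[C@H:9]1[N:5]=[N:2][N:7](c2ccc(Cl)cc2)[CH2:4]1`.

I read the partners. One is the azide `Clc1ccc([N:7]=[N+:2]=[N-:5])cc1`. It has three nitrogens in a row: N7 carries the chlorophenyl ring, N2 sits in the middle with the formal positive charge, N5 is the terminal atom with the formal negative charge. The other is `NC(=O)[CH:9]=[CH2:4]`. Its double bond joins C9 and C4. C9 carries the amide group. C4 is the methylene end.

Now the pairing. N7, the nitrogen on the aryl ring, goes to the methylene carbon C4. The terminal N5 goes to C9, the carbon next to the amide. The product is `NC(=O)[C@H:9]1[N:5]=[N:2][N:7](c2ccc(Cl)cc2)[CH2:4]1`. In it the formal charges are gone. C4-C9 drops to a single bond. N7-N2 drops to a single bond as well. I count the ring of the product as drawn: N7, N2, N5, C9, C4. Five atoms.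

At the saddle point the reacting atoms also form a ring of five atoms, with the amide carbonyl group s-cis to the reacting C4-C9 double bond.

What is open? Where does the transition state lie on the path? How far along is each of the two new bonds there? Does the path have one stage or several? How high is the barrier?

I need conventions. For the bonds, charges are IAO charges and bond orders are Wiberg bond orders in the IAO basis. For the energies, the level is B3LYP-D3(BJ)/def2-SVP in the gas phase and the energies are given in electronic energy, unless something else is named; a barrier is counted from the complex of the two partners.

I walk the path from the reactant end. I look at the two gaps between nitrogen and carbon on the way up. 27% into the stretch of the path in which the bonds change, the electronic energy at B3LYP-D3(BJ)/def2-SVP in the gas phase stands at 16.0 kcal/mol above the complex of the two partners; N7-C4 is 2.27 Å long (bond order 0.18), N5-C9 is 2.42 Å long (0.14).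

Next, the top. Where is it? In the calculation, the transition state lies at 45% of the stretch of the path in which the bonds change. And the verdict on its position: judged by how far the bond changes have come, the transition state is early.

Now the two new bonds against each other at that place. The computed bond orders say that at the transition state, N7-C4 and N5-C9 are about equally far along.

How many stages? The path runs in one stage.

I move on, past the top, toward the ring. Same two distances, same two bond orders, and the energy beside them. 76% into the stretch of the path in which the bonds change, the electronic energy at B3LYP-D3(BJ)/def2-SVP in the gas phase stands at 5.6 kcal/mol above the complex of the two partners; N7-C4 is 1.75 Å long (bond order 0.76), N5-C9 is 1.86 Å long (0.72).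

That leaves the height of the top itself. Along this path the calculation finds a barrier of 18.5 kcal/mol in electronic energy above the complex of the two partners at B3LYP-D3(BJ)/def2-SVP in the gas phase. On the same geometries, the second level yields a barrier of 22.1 kcal/mol in electronic energy above the complex of the two partners at ωB97M-V/def2-TZVP//B3LYP-D3(BJ)/def2-SVP in the gas phase.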